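A: Start with the drawing. In `CO[CH2:8][C@H:9](C#N)[O:4][C:6](C)=[O:7]` the carbon C9 carries a cyano group, a hydrogen and the ester oxygen O4. Its neighbour C8 carries a methoxy group and two hydrogens, one of them named H8.

B: And the ester group?

A: O4 is bonded to C6, and C6 carries a methyl group and the carbonyl oxygen O7.

B: What does the drawn reaction ask for?

A: Here it is: `CO[CH2:8][C@H:9](C#N)[O:4][C:6](C)=[O:7]>>CO/[CH:8]=[CH:9]/C#N.C[C:6](=[O:4])[OH:7]`. H8-C8 breaks, C9-O4 breaks and H8-O7 forms. In the same step C8-C9 rises to a double bond, O4-C6 rises to a double bond and C6-O7 drops to a single bond. The products are the alkene `CO/C=C/C#N` and acetic acid `CC(=O)O`.

B: Where is the fork, if both paths make and break the same bonds?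

A: In the name of the alkene. The E-alkene path starts from that structure and ends in `CO/[CH:8]=[CH:9]/C#N`. The Z-alkene path starts from its mirror image `CO[CH2:8][C@@H:9](C#N)[O:4][C:6](C)=[O:7]`, with the opposite configuration drawn at C9, and ends in `CO/C=C\C#N`. The hand drawn is arbitrary: either enantiomer can take either path, depending on which hydrogen leaves C8.

B: Which groups tell the two alkenes apart?

A: The methoxy group on C8 and the cyano group on C9. They lie on opposite sides of the new double bond in the E-alkene and on the same side in the Z-alkene.

B: And the shape of the transition state?

A: On both paths the reacting atoms form a ring of six atoms: H8, C8, C9, O4, C6 and O7.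

B: What was forecast from the structures alone?

A: The forecaster pictured the methoxy group and the cyano group lying across from each other on the E-alkene path. The forecaster reasoned that the two groups would come to the same side on the Z-alkene path. The forecaster argued that this arrangement would also push the methoxy group toward the fragment leaving from C9. The forecaster expected that the E-alkene path would have the lower barrier.

B: On the energies, energies are given in electronic energy at ωB97M-V/def2-TZVP//B3LYP-D3(BJ)/def2-SVP in the gas phase and a barrier is counted from the reactant at its lowest located minimum, unless something else is named. The blind forecast that the E-alkene path would have the lower barrier does not hold: the barrier in electronic energy above the reactant at its lowest located minimum at ωB97M-V/def2-TZVP//B3LYP-D3(BJ)/def2-SVP in the gas phase on the E-alkene path, 55.4 kcal/mol, and that on the Z-alkene path, 56.4 kcal/mol, are about the same.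

A: Put as one gap, the barrier in electronic energy above the reactant at its lowest located minimum at ωB97M-V/def2-TZVP//B3LYP-D3(BJ)/def2-SVP in the gas phase of the Z-alkene path and that of the E-alkene path lie 1.0 kcal/mol apart, which counts as about the same.

B: And the verdict between the two?

A: The E-alkene path and the Z-alkene path lie too close to name a winner.

B: Then the transition states. What is the measure for the bonds?

A: Throughout, bond orders are Wiberg bond orders in the IAO basis, at B3LYP-D3(BJ)/def2-SVP. On that measure, the two paths are about the same in the mean share of their change in bond order that the three forming and breaking bonds have made, the share of its change in bond order that H8-O7 has made, the share of its change in bond order that H8-C8 has made, the share of its change in bond order that C9-O4 has made and the synchronicity, all at the transition state.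

B: Where does each saddle point stand on its path?

A: The transition state is central in both paths.

B: Now the two ends of the paths, with the molecules apart.

A: The E-alkene path comes to a reaction energy of 5.2 kcal/mol in electronic energy between the separate, relaxed molecules of the two sides at ωB97M-V/def2-TZVP//B3LYP-D3(BJ)/def2-SVP in the gas phase on the E-alkene path. The Z-alkene path comes to a reaction energy of 7.5 kcal/mol in electronic energy between the separate, relaxed molecules of the two sides at ωB97M-V/def2-TZVP//B3LYP-D3(BJ)/def2-SVP in the gas phase on the Z-alkene path. Side by side, the reaction energy in electronic energy between the separate, relaxed molecules of the two sides at ωB97M-V/def2-TZVP//B3LYP-D3(BJ)/def2-SVP in the gas phase on the E-alkene path, 5.2 kcal/mol, is lower than that on the Z-alkene path, 7.5 kcal/mol.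

B: And the barriers at the level used for the geometries?

A: There, the barrier in electronic energy above the reactant at its lowest located minimum at B3LYP-D3(BJ)/def2-SVP in the gas phase on the E-alkene path, 49.2 kcal/mol, and that on the Z-alkene path, 49.6 kcal/mol, are about the same.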